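In the drawn reaction, `C[S@+:6]([CH2:9][CH:3]=[CH2:2])[CH-:4]C1OCCO1>>C[S:6][C@H:4](C1OCCO1)[CH2:2][CH:3]=[CH2:9]`, formal charges sit on two neighbouring atoms: S6 is positive and C4 is negative. S6 bears a methyl group, C4, and an allyl chain through its methylene carbon C9. C4 bears one hydrogen and a ring substituent. That substituent is a saturated five-membered dioxolane ring, whose two oxygen atoms flank the carbon joined to the ylide carbon. As drawn, from left to right, this step is a [2,3]-sigmatropic rearrangement of an allylic sulfonium or ammonium ylide. The allyl chain runs from C9 through C3 to the terminal methylene carbon C2, and C2-C3 is drawn as its double bond. The new bond C2-C4 forms between the ylide carbon and that terminal methylene, while C9-S6 breaks. C3-C9 rises to a double bond, and C2-C3 drops to a single bond. The product `[CH2:9]=[CH:3][CH2:2][C@H:4]([S:6]C)C1OCCO1` is a neutral sulfide: S6 now bears only the methyl group and C4, and C4 bears hydrogen, the dioxolane ring, S6 and the new allyl chain through C2. On geometries from B3LYP-D3(BJ)/def2-SVP throughout: electronic energies in the gas phase, with barriers from the reactant at its lowest located minimum. -0.6 kcal/mol: by so much this step's barrier moves from B3LYP/def2-SVP, 3.0 kcal/mol, to B3LYP-D3(BJ)/def2-SVP, 2.4 kcal/mol. In its class 67 steps are computed alike, median move -0.6 kcal/mol; eight of ten are found in the span from -1.4 kcal/mol to +0.2 kcal/mol: this step lies inside that span. The allowance is larger than the size of the class's median move, -0.6 kcal/mol, and carries more weight; for a next step computed alike, put the B3LYP-D3(BJ)/def2-SVP barrier at the B3LYP/def2-SVP barrier plus the class's median, allowance 0.8 kcal/mol: for eight of ten or more of the counted steps the allowance was enough. The bare distance between this step's two barriers is 0.6 kcal/mol; the sum comes to 2.4 kcal/mol with the median, 0.0 kcal/mol away: within the allowance. This step is not among the 67 steps counted.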